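Question: follow the cycloaddition `COC(=O)[C:8](C#N)=[N+:3]=[N-:2].COC[C:7]#[CH:5]>>COC[C:7]1=[CH:5][C@:8](C#N)(C(=O)OC)[N:3]=[N:2]1` along its computed path and say where the transition state lies, how high it is, and how the two new bonds stand along the way.

Two bonds have to be made: C8-C5 forms and N2-C7 forms. No bond is broken outright. In the drawn structures C8-N3 drops to a single bond, and C5-C7 goes from triple to double. The diazo compound `COC(=O)[C:8](C#N)=[N+:3]=[N-:2]` carries an ester group and a cyano group on C8, and the chain runs from C8 through N3 to the terminal N2. The alkyne `COC[C:7]#[CH:5]` has its hydrogen on C5 and a methoxymethyl group on C7. In the product `COC[C:7]1=[CH:5][C@:8](C#N)(C(=O)OC)[N:3]=[N:2]1` the atoms C8, N3, N2, C7 and C5 are the members of a five-membered ring, and C8 has become a stereocentre that keeps both of its groups. The reacting atoms at the saddle point likewise form a ring of five atoms, and the ester carbonyl group there is s-trans to the reacting C8-N3 double bond.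

Three things are open. Where on the path does the transition state lie? How high is it? At which points of the path do the two new bonds reach the middle of their change?

Two conventions are needed for what comes next. For the energies, barriers are counted from the complex of the two partners; unless something else is named they are given in electronic energy, in the gas phase, at B3LYP-D3(BJ)/def2-SVP. For the bonding, charges are IAO charges and bond orders are Wiberg bond orders in the IAO basis.

Start on the reactant side and look at the two gaps that must close, the one from the substituted diazo carbon to the alkyne carbon with the hydrogen, and the one from the terminal nitrogen to the substituted alkyne carbon. In the calculation, at 26% of the stretch of the path in which the bonds change the electronic energy at B3LYP-D3(BJ)/def2-SVP in the gas phase is 22.3 kcal/mol above the complex of the two partners, with C8-C5 at 2.33 Å (bond order 0.20), N2-C7 at 2.27 Å (0.21).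

Now the location of the top. Along the same stretch, the transition state lies at 35% of the stretch of the path in which the bonds change. Judged by how far the bond changes have come, the transition state is early. The climb to this saddle point is a barrier in electronic energy above the complex of the two partners at B3LYP-D3(BJ)/def2-SVP in the gas phase that comes to 23.4 kcal/mol. A single-point energy on the same geometry yields a barrier in electronic energy above the complex of the two partners at ωB97M-V/def2-TZVP//B3LYP-D3(BJ)/def2-SVP in the gas phase that comes to 25.2 kcal/mol.

Is there any intermediate between the saddle point and the ring? As to its form, the path runs in one stage.

Next comes the question of the middle of each bond's change. For the carbon-carbon bond, C8-C5 is half changed at 49% of the stretch of the path in which the bonds change. For the nitrogen-carbon bond, N2-C7 is half changed at 52% of that stretch.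

What remains is the product side. The thing to look at there is the ring itself: how close the two new bonds have come to the lengths of ordinary bonds, and where the energy stands relative to the starting complex. The computed path shows that at 76% of the stretch of the path in which the bonds change the electronic energy at B3LYP-D3(BJ)/def2-SVP in the gas phase is 2.1 kcal/mol below the complex of the two partners, with C8-C5 at 1.75 Å (bond order 0.83), N2-C7 at 1.78 Å (0.80).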